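`C[CH2:4][CH2:1][NH:7][CH2:9]N`

The ring of five reacting atoms at the saddle point, C1, N7, C9, H9 and C4 in that order, belongs to the step drawn as `C[CH2:4][CH2:1][NH:7][CH2:9]N>>N[CH-:9][NH+:7]=[CH2:1].C[CH3:4]`. A carbon-hydrogen bond forms, a carbon-carbon bond breaks, a carbon-hydrogen bond breaks and a carbon-nitrogen single bond becomes a double bond: this step and the other members of its class, steps that start from one molecule, taken from two public data sets and computed anew, share this pattern of bonds. For the class it counts which bonds change and which of them share an atom, nothing else in the molecule; no member has more than 9 non-hydrogen atoms. The reactant is one neutral open-chain molecule, a secondary amine, and as drawn it has no ring and no multiple bond. N7 carries one hydrogen and two carbon substituents. One substituent is a propyl chain, attached through the methylene carbon C1; the neighbouring methylene carbon C4 bears the terminal methyl group. The other substituent is the methylene carbon C9, which bears an amino group and two hydrogens, one of them H9. Two bonds break, C1-C4 and C9-H9, and one bond forms, C4-H9. C1-N7 rises to a double bond. Two molecules result. One is ethane, in which C4 now bears the former H9 and the methyl group. The other is a charged-separated chain of three heavy atoms plus the amino nitrogen: C1 is now a terminal methylene end, N7 bears a formal positive charge and its hydrogen, and C9 bears a formal negative charge, the amino group and one hydrogen. B3LYP-D3(BJ)/def2-SVP, gas phase, for energies, geometries and harmonic frequencies alike; in this class one molecule passes through the saddle point, and both barriers count from the minimum at the reactant end of the path. To the electronic barrier is added the change in zero-point energy, the energy that a molecule's vibrations keep even at absolute zero. With zero-point energy the barrier of this step reads 74.1 kcal/mol, in electronic energy 79.8 kcal/mol: they differ by the correction, -5.7 kcal/mol. 38 steps of the class are counted: their median correction is -5.7 kcal/mol, and four of five run from -6.3 kcal/mol to -3.9 kcal/mol; this step's correction lies inside that range. For a further step of the class: its electronic barrier less 5.7 kcal/mol, margin 1.8 kcal/mol: enough in at least four of five counted steps. Here: 79.8 kcal/mol less 5.7 kcal/mol leaves 74.1 kcal/mol, against 74.1 kcal/mol computed: 0.0 kcal/mol apart, inside the margin.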